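Which groups sit on the reacting atoms in `CO[C:7]#[CH:6].C1CC1O[BH:5]OC1CC1>>CO/[CH:7]=[CH:6]/[B:5](OC1CC1)OC1CC1`? A methoxy group stands on C7 of the alkyne, and C6, at the other end of the triple bond, carries one hydrogen. On the second molecule, B5 bears two cyclopropyloxy groups, each joined to it through oxygen, and the hydrogen H5.

As drawn, from left to right, this step is a hydroboration of an alkyne by a free monomeric borane, boron and hydrogen adding to one side over four centres.

Which molecules stand on each side? The left side has two, the alkyne `C#COC` and the borane `B(OC1CC1)OC1CC1`. The right side has one, the alkene `CO/C=C/B(OC1CC1)OC1CC1`, with the methoxy group on one carbon of its double bond and the boron group on the other.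

Which bonds are new, and which is gone? Two bonds form. C6-B5 joins boron to the carbon that has kept its hydrogen, and C7-H5 gives the methoxy-bearing carbon a hydrogen. One bond breaks: B5-H5 is lost, as H5 passes from B5 to C7. C6-C7, a triple bond on the left, is a double bond on the right.

How do the groups lie across C6-C7 in the product? As drawn, the methoxy group on C7 and B5 on C6 stand on opposite sides, with H5 on the same side as B5.

Only the level of the energy changes: the geometries are those of B3LYP-D3(BJ)/def2-SVP; by reaction energy is meant the difference between the separate, relaxed molecules of the two sides; all energies are electronic energies in the gas phase.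

For this step the calculation gives a reaction energy of -61.1 kcal/mol at M06-2X/def2-TZVP and of -63.3 kcal/mol at ωB97M-V/def2-TZVP: the reaction energy shifts by -2.2 kcal/mol.

For this class (104 counted steps), shifts run from -2.3 kcal/mol to -1.4 kcal/mol in eight cases of ten, with a median of -1.9 kcal/mol; this step, one of those counted, lies inside that span.

On a further step of the class, the estimate of the reaction energy at ωB97M-V/def2-TZVP is the value at M06-2X/def2-TZVP less 1.9 kcal/mol, give or take 0.5 kcal/mol, that span's farthest reach from its median; the margin tells how well the one level can stand in for the other in this class, not how accurate either is.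

For this step the rule yields -61.1 kcal/mol less 1.9 kcal/mol, that is -63.0 kcal/mol; at ωB97M-V/def2-TZVP the calculation gives -63.3 kcal/mol; 0.3 kcal/mol apart, inside the margin.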